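Bonds to make and break in `C1CC12[CH:7]=[CH:4][CH:9]=[CH:6]2.C1CC1[CH:8]=[S:3]>>C1CC1[C@H:8]1[C@H:7]2C3(CC3)[C@H:6]([CH:9]=[CH:4]2)[S:3]1`: C7-C8 and C6-S3 form, and the remaining changes are double bonds turning single or a single bond turning double. As drawn, from left to right, this step is a hetero-Diels-Alder reaction of a diene with a thiocarbonyl compound. The diene is a five-membered carbon ring whose two double bonds, C7-C4 and C9-C6, are joined through the single bond C4-C9. The fifth ring atom is an unlabelled spiro carbon that links C7 to C6 and also belongs to a cyclopropane ring. In the partner, C8 is double-bonded to the sulfur S3 and carries one hydrogen and a cyclopropyl group. On the product side, C7-C4 and C9-C6 each drop to a single bond, C4-C9 rises to a double bond, and C8-S3 drops to a single bond. The product is a bicycle with C7 and C6 as its bridgeheads. Three bridges connect them: the spiro carbon, the pair C4 and C9, and the pair C8 and S3. The sulfur now has two carbon neighbours, C6 and C8. The cyclopropyl group stands on C8, next to the new bond to C7, and the spiro cyclopropane forms the one-atom bridge. Reaction energies are differences between the separate, relaxed molecules of the two sides; the comparison is of electronic energies in the gas phase; the geometries come from B3LYP-D3(BJ)/def2-SVP and stay the same at both levels. This step's reaction energy is -23.3 kcal/mol at B3LYP-D3(BJ)/def2-SVP and -26.6 kcal/mol at ωB97M-V/def2-TZVP; the shift is -3.3 kcal/mol. Over 160 counted steps of this class, the same change of level shifts the reaction energy by -3.8 kcal/mol in the median, by -5.9 kcal/mol to -1.6 kcal/mol in eight of ten; not among those counted, this step lies inside that span. Given a further step of the class, the reaction energy at ωB97M-V/def2-TZVP is estimated as the one at B3LYP-D3(BJ)/def2-SVP less 3.8 kcal/mol, usually to within 2.2 kcal/mol, that span's farthest reach from its median; it is the shift's spread that the margin measures: how near either level comes to the true value is another matter; a margin of more than half the median (2.2 kcal/mol on 3.8 kcal/mol) leaves the sign of the shift settled in eight cases of ten and its size open between -5.9 kcal/mol and -1.6 kcal/mol: what carries over is which way, not how far. Applied to this step, the rule turns -23.3 kcal/mol into -27.1 kcal/mol (less 3.8 kcal/mol); the calculation at ωB97M-V/def2-TZVP has -26.6 kcal/mol, a gap of 0.5 kcal/mol, inside the margin; taken over unchanged, the value at B3LYP-D3(BJ)/def2-SVP would lie 3.3 kcal/mol from the one at ωB97M-V/def2-TZVP.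

How often such an estimate holds was counted on some computed cases of the class; for further cases it may hold less often.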